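`[CH:5]#[N+:2][CH2-:1].COC(=O)[C:7](SC)=[CH2:4]`

C5-C4 forms, C1-C7 forms, and C4-C7 drops to a single bond. That makes two new bonds, and no bond breaks outright. Each new bond joins one molecule to the other, and the two of them tie up both ends of a three-atom chain.

The chain is the first molecule, `C#[N+][CH2-]`, labelled `[CH:5]#[N+:2][CH2-:1]`. C5 is one end: it carries a single hydrogen and is triply bonded to N2. N2 is the middle atom and has the formal positive charge; a single bond links it to C1. C1 is the other end, a methylene carbon with the formal negative charge. Hydrogens are the only things attached to this chain, with no other group on it.

The second molecule is `C=C(SC)C(=O)OC`, labelled `COC(=O)[C:7](SC)=[CH2:4]`. C4 is a bare methylene end, doubly bonded to C7. C7 carries no hydrogen. It holds two groups instead: a methyl ester group, attached through its carbonyl carbon, and a methylthio group, attached through sulfur. Both groups sit on C7, and C4 has hydrogens alone.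

The product is `COC(=O)[C@]1(SC)CC=NC1`, a five-membered ring with one nitrogen in it. With labels it is `COC(=O)[C@@:7]1(SC)[CH2:1][N:2]=[CH:5][CH2:4]1`. Going round the ring: C7, C1, N2, C5, C4, and back to C7. The ring's one double bond lies between N2 and C5, and C5 still has its single hydrogen. C1 and C4 are the two ring methylene carbons flanking C7. The methyl ester group and the methylthio group both stay on C7, which is drawn with one defined configuration and now has four carbon or sulfur neighbours. Neither N2 nor C1 carries a formal charge in the product.

A card of this reaction's class is counted over 30 reactions that we have computed ourselves, each with a path that joins its two ends; each is, as drawn, a 1,3-dipolar cycloaddition of a nitrile ylide to an alkene; all of them are computed here along the path that bonds the substituted carbon of the alkene to the ylide carbon of the dipole, and pair a nitrile ylide with a 1,1-disubstituted alkene or a monosubstituted alkene. Energies are electronic energies at ωB97M-V/def2-TZVP//B3LYP-D3(BJ)/def2-SVP in the gas phase; a barrier counts from the separated molecules. From -1.1 kcal/mol to 11.5 kcal/mol run the middle eight tenths of the card's barriers; the median of all is 5.5 kcal/mol. The card's test on itself: each member is left out in turn and given the median of the others; the mean absolute error is 4.8 kcal/mol, and 17% of the estimates lie within two kcal/mol. The card's estimate for this reaction, made without it, comes to 6.0 kcal/mol. The barrier from the calculation itself is -1.1 kcal/mol. That lies at the lower edge of the span of the card's middle eight tenths. At 7.1 kcal/mol too high, the estimate's miss is larger than the card's mean error of 4.8 kcal/mol. At the saddle point, C5-C4: between 2.30 Å and 2.39 Å in eight of ten of the card's reactions, 2.34 Å by the card's estimate, 2.29 Å in the calculation; C1-C7: between 2.47 Å and 2.79 Å in eight of ten of the card's reactions, 2.57 Å by the card's estimate, 2.76 Å in the calculation. The saddle point is early, judged by how far the bond changes have come.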